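In `C=C/[CH:7]=[N+:1](/C)[CH2-:9].C[Se][CH:2]=[CH2:4]>>C=C[C@H:7]1[N:1](C)[CH2:9][CH2:4][C@H:2]1[Se]C`, the bonds to make are C7-C2 and C9-C4. The step drawn here, read from left to right, is a 1,3-dipolar cycloaddition of an azomethine ylide to an alkene.

Both new bonds are carbon-carbon single bonds. C7-N1 drops to a single bond, and C2-C4 drops to a single bond; no bond between the labelled atoms is gone outright on the product side.

Two molecules stand on the left. The ylide is an open chain with a formal positive charge on N1 and a formal negative charge on C9. N1 carries a methyl group and is double-bonded to C7. C7 carries one hydrogen and a vinyl group, and C9 is a methylene end. The partner, `[CH2:4]=[CH:2][Se]C`, is an alkene with a methylseleno group and one hydrogen on C2, and C4 is its methylene end.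

One neutral molecule stands on the right, `C=C[C@@H:7]1[C@H:2]([Se]C)[CH2:4][CH2:9][N:1]1C`, with a saturated ring of five atoms: N1, C7, C2, C4 and C9. C7 and C2 are neighbours in the ring, each with one hydrogen. The vinyl group is on C7 and the methylseleno group on C2, and the drawing gives each of these two carbons a defined stereocentre. C4 and C9 are the two ring methylenes.

One set of geometries, optimised at B3LYP-D3(BJ)/def2-SVP, serves both levels; the comparison is of electronic energies in the gas phase; each reaction energy is taken between the separate, relaxed molecules of the two sides. This step's reaction energy is -50.1 kcal/mol at B3LYP/def2-SVP and -58.5 kcal/mol at B3LYP-D3(BJ)/def2-SVP: a shift of -8.4 kcal/mol. Over 449 counted steps of this class, the median shift is -8.0 kcal/mol, with eight of ten between -9.3 kcal/mol and -6.5 kcal/mol; this step, one of those counted, lies inside that span. With a further step of this class in hand, take 8.0 kcal/mol off the value at B3LYP/def2-SVP, and the result estimates that step's reaction energy at B3LYP-D3(BJ)/def2-SVP, with a margin of 1.5 kcal/mol, that span's farthest reach from its median; that margin is on the change of level alone. For this step the rule yields -50.1 kcal/mol less 8.0 kcal/mol, that is -58.1 kcal/mol; the calculation at B3LYP-D3(BJ)/def2-SVP has -58.5 kcal/mol; the two values lie 0.4 kcal/mol apart, inside the margin.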